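The bonds to make and break can be read from the reaction as drawn, `C=[C:5](C)[NH2:3].N/[CH:8]=[CH:2]\O>>C=[C:5](C)[C@H:2](O)[CH:8](N)[NH2:3]`: C5-C2 and N3-C8 form, and C5-N3 breaks. Sorted by what happens to the bonds, this step stands with steps that start from two molecules, from a public data set, recomputed alike, in which likewise a carbon-carbon bond forms, a carbon-nitrogen bond forms, a carbon-nitrogen bond breaks and a carbon-carbon double bond becomes a single bond. For the class it counts which bonds change and which of them share an atom, nothing else in the molecules; no member has more than 10 non-hydrogen atoms.

One molecule, `C=[C:5](C)[NH2:3]`, is an enamine: C5 is an alkene carbon that carries a methylene end, a methyl group and the amino group whose nitrogen is N3. The other, `N/[CH:8]=[CH:2]\O`, is a two-carbon alkene with a different group at each end: C8 carries an amino group and a hydrogen, C2 a hydroxyl group and a hydrogen, and as drawn the amino and hydroxyl groups stand cis across the double bond. At the saddle point the reacting atoms C5, C2, C8 and N3 form a ring of four atoms. The two molecules become one, `C=[C:5](C)[C@H:2](O)[CH:8](N)[NH2:3]`, and C2-C8 drops to a single bond. C5 now bears C2 where it bore N3. C2 is a new stereocentre, bearing the hydroxyl group, a hydrogen, C5 and C8. C8 now bears two amino groups, one of them with N3 as its nitrogen, and a hydrogen.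

The geometries come from B3LYP-D3(BJ)/def2-SVP; the barriers, electronic energies in the gas phase, count from the separated molecules. +3.8 kcal/mol: by so much this step's barrier moves from B3LYP-D3(BJ)/def2-SVP, 61.0 kcal/mol, to ωB97M-V/def2-TZVP, 64.8 kcal/mol. The 217 steps of its class computed alike show +3.7 kcal/mol in the median for that change, eight of ten between +2.1 kcal/mol and +5.5 kcal/mol: this step lies inside that span. The barrier at ωB97M-V/def2-TZVP of a next step computed alike is estimated by its barrier at B3LYP-D3(BJ)/def2-SVP with the class's median added, give or take 1.8 kcal/mol: it held in eight of ten or more of these steps. Two distances for this step: 3.8 kcal/mol between its barriers at B3LYP-D3(BJ)/def2-SVP and at ωB97M-V/def2-TZVP as they stand, 0.1 kcal/mol once the median is added (64.7 kcal/mol): the latter is within the allowance. This step is one of the 217 steps counted.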